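`c1csc(/[CH:6]=[CH:2]/[CH:5]=[CH2:1])c1.N#C/[CH:9]=[CH:8]\C#N`

The ring in which the bonds change holds six atoms, C1, C5, C2, C6, C8 and C9, and it can be read from `c1csc(/[CH:6]=[CH:2]/[CH:5]=[CH2:1])c1.N#C/[CH:9]=[CH:8]\C#N>>N#C[C@H:9]1[CH2:1][CH:5]=[CH:2][C@H:6](c2cccs2)[C@H:8]1C#N`. Two bonds form, C1-C9 and C6-C8. C1-C5 drops to a single bond, C2-C6 drops to a single bond, C9-C8 drops to a single bond, and C5-C2 rises to a double bond. The step drawn here, read from left to right, is a Diels-Alder reaction. The transition state is exo, with the cyano group as the reference group.

Before any number, a sceptic asks two things. Which kind of energy is meant, and from which zero is it counted? How far does "the barrier" of this one saddle point move when either answer changes?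

What follows is electronic energy at ωB97M-V/def2-TZVP on geometries from B3LYP-D3(BJ)/def2-SVP in the gas phase wherever nothing else is named, with each barrier counted from the separated molecules. On that convention the saddle point carries a 15.1 kcal/mol barrier in electronic energy above the separated molecules at ωB97M-V/def2-TZVP//B3LYP-D3(BJ)/def2-SVP in the gas phase.

What has to be known next is what the vibrations contribute. The next rung brings a 16.9 kcal/mol barrier in electronic energy with zero-point energy above the separated molecules at ωB97M-V/def2-TZVP//B3LYP-D3(BJ)/def2-SVP in the gas phase. Enthalpy is the kind to ask about after that, and here the step shows a 16.1 kcal/mol barrier in enthalpy above the separated molecules at ωB97M-V/def2-TZVP//B3LYP-D3(BJ)/def2-SVP in the gas phase. What does a free energy make of the same saddle point? The harmonic treatment brings a 30.0 kcal/mol barrier in free energy (harmonic, 1 atm) above the separated molecules at ωB97M-V/def2-TZVP//B3LYP-D3(BJ)/def2-SVP in the gas phase. How much hangs on the low modes? Their treatment after Grimme brings a 30.8 kcal/mol barrier in free energy (low modes after Grimme, 1 atm) above the separated molecules at ωB97M-V/def2-TZVP//B3LYP-D3(BJ)/def2-SVP in the gas phase.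

One choice remains within the free energy. The standard state of a free energy for a dissolved species is the fixed concentration to which every species is referred. Referred to that concentration, the harmonic treatment brings a 28.1 kcal/mol barrier in free energy (harmonic, 1 M) above the separated molecules at ωB97M-V/def2-TZVP//B3LYP-D3(BJ)/def2-SVP in the gas phase. The Grimme treatment then brings a 28.9 kcal/mol barrier in free energy (low modes after Grimme, 1 M) above the separated molecules at ωB97M-V/def2-TZVP//B3LYP-D3(BJ)/def2-SVP in the gas phase.

That leaves the starting point. Must the count begin at the separated molecules, or can it begin at the complex of the two partners? The second zero gives the saddle point an 18.5 kcal/mol barrier in electronic energy above the complex of the two partners at ωB97M-V/def2-TZVP//B3LYP-D3(BJ)/def2-SVP in the gas phase. The free-energy count from there shows a 21.5 kcal/mol barrier in free energy (low modes after Grimme, 1 atm) above the complex of the two partners at ωB97M-V/def2-TZVP//B3LYP-D3(BJ)/def2-SVP in the gas phase. How far apart do the two zeros lie? Counted from the complex of the two partners the barrier in electronic energy at B3LYP-D3(BJ)/def2-SVP in the gas phase is 5.4 kcal/mol higher than counted from the separated molecules. Keep basis-set superposition in mind: with a double-zeta basis, partners that sit close use each other's basis functions, so the complex and the saddle point both come out a few kcal/mol too low relative to the separated molecules.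

Where does the step lead once the ring of `N#C[C@@H]1[C@@H](c2cccs2)C=CC[C@@H]1C#N` is closed? The step has a reaction energy of -33.8 kcal/mol in electronic energy between the minima at the two ends of the path at B3LYP-D3(BJ)/def2-SVP in the gas phase. The path ends with a reaction energy of -42.1 kcal/mol in electronic energy between the minima at the two ends of the path at ωB97M-V/def2-TZVP//B3LYP-D3(BJ)/def2-SVP in the gas phase.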